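`Br[C:6]#[N+:4][O-:5].O=C1CCC[CH:2]=[C:3]1Cl>>O=C1CCC[C@H:2]2[O:5][N:4]=[C:6](Br)[C@@:3]12Cl`

`Br[C:6]#[N+:4][O-:5].C[C:3]1=[CH:2]CCCC1=O>>C[C@@:3]12C(=O)CCC[C@@H:2]1[O:5][N:4]=[C:6]2Br`

One class holds both reactions shown: taken from left to right as drawn, either one is a 1,3-dipolar cycloaddition of a nitrile oxide to an alkene.

Both the chloro member and the methyl member start from the same bromine-bearing nitrile oxide: bromine on C6, a triple bond from C6 to N4, O5 on N4, a plus charge on N4 and a minus charge on O5. Its partner in each is a six-membered ring ketone with a ring double bond between C2 and C3, and C3 is joined directly to the carbonyl carbon. The right-hand side of each member is one molecule. It has two bonds that the left-hand side lacks, C6-C3 and O5-C2, and these close a five-membered ring of C2, O5, N4, C6 and C3, fused to the six-membered ring along C3-C2. C3-C2 drops to a single bond, the C6-N4 triple bond is a double bond on the right, and the formal charges on N4 and O5 are gone. The one group that changes is the substituent on C3: a chlorine atom in the chloro member, a methyl group in the methyl member. On the left it sits on C3, one end of the double bond. On the right it sits on that same atom, the ring-fusion carbon, which now carries C6 as well, and it stands next to C2 and C6.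

Structures are not part of the comparison: reactants and products are those of B3LYP-D3(BJ)/def2-SVP, and so are the harmonic frequencies; lower means further towards the negative; at 1.0 kcal/mol or less apart, two reaction energies are too close to call; the reaction energies compared come from the single level B3LYP-D3(BJ)/def2-SVP, for the gas phase; right-hand side less left-hand side, taken between the separate, relaxed molecules of the two sides: that is either member's reaction energy; in the free energies the temperature is 298.15 K and each molecule is an ideal gas at 1 atm; two molecules end as one in both reactions: translation and rotation are given up for vibration, a loss of entropy that the free energy counts and the electronic energy does not.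

In electronic energy, -44.1 kcal/mol is computed as the reaction energy of the chloro member, -45.4 kcal/mol as that of the methyl member; the two differ by 1.3 kcal/mol, with the methyl member the lower.

In free energy the chloro member shows a reaction energy of -27.5 kcal/mol, the methyl member one of -28.4 kcal/mol, 0.9 kcal/mol from each other: no lower member is named.

Subtracting the chloro member's reaction energy from the methyl member's gives the energy of a formal exchange: the methyl member's reaction forwards, the chloro member's backwards.

The step from electronic energy to free energy changes the reaction energy of the chloro member by +16.6 kcal/mol and that of the methyl member by +17.0 kcal/mol; with its sign, the difference is -1.3 kcal/mol before and -0.9 kcal/mol after the change, 0.4 kcal/mol apart.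

Within the class (865 counted pairs from 961 reactions), a reaction energy shifts by 17.2 kcal/mol in the median, a difference by 0.5 kcal/mol (sizes only); eight in ten differences change by 1.0 kcal/mol at most; 624 pairs can be ranked in electronic energy, and in free energy the ranking is unchanged in 553, reversed in none and lost, as too close, in 71; this pair is part of that count.

Looking ahead to the next pair of this class, the difference in free energy can be put equal to the one in electronic energy, a rule that is off by 1.0 kcal/mol or less eight times out of ten; of the 624 ranked pairs the ranking survives in 553; the 0.5 kcal/mol of a difference compares with 17.2 kcal/mol for a reaction energy on its own: at least double; the accuracy of the harmonic treatment is not what these counts test.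

This pair: a change of 0.4 kcal/mol in the difference, within the 1.0 kcal/mol that covers eight pairs in ten; and a ranking is possible in electronic energy (the methyl member lower) but not in free energy.

How often such an estimate holds was counted on some computed cases of the class; for further cases it may hold less often.

The electronic reaction energies are better taken from ωB97M-V/def2-TZVP, which on the same geometries gives -51.2 kcal/mol for the chloro member and -53.4 kcal/mol for the methyl member.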